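The reactant `[CH2:2]=[CH:3][CH2:6][O:9][C:7](=[S:8])SC1CCC1` carries an allyl group on O9, attached through its methylene carbon C6, and C3 next to it is double-bonded to the terminal C2. O9 is bonded to C7, which also bears the doubly bonded sulfur S8 and a further sulfur linked to a ring of four carbons. The step as drawn is `C1CC(S[C:7]([O:9][CH2:6][CH:3]=[CH2:2])=[S:8])C1>>C1CC(S[C:7](=[O:9])[S:8][CH2:2][CH:3]=[CH2:6])C1`. S8-C2 forms and O9-C6 breaks. C7-O9 rises to a double bond and S8-C7 drops to a single bond, while C6-C3 rises to a double bond and C3-C2 drops to a single bond. The step drawn here, read from left to right, is a concerted [3,3] rearrangement of an O-allylic thiono compound to the S-allylic thiolo compound. The atoms C2, C3, C6, O9, C7 and S8 make up the ring of the transition state, and its shape is boat.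

The forecaster reasoned that the carbon-oxygen double bond at C7 would be much stronger than the carbon-sulfur double bond that was lost. It argued that the new carbon-sulfur single bond at C2 would be weaker than the carbon-oxygen single bond lost at C6 and that this would not cancel the gain. The forecaster judged the cyclobutyl thioether group a spectator. The forecaster expected the step to run downhill. For the barrier, the forecaster reasoned that the soft, polarizable sulfur with its long bonds would make the transition state easy to reach. It expected a boat arrangement to lie above a chair arrangement, with eclipsing and poorer orbital overlap as the penalty. The long carbon-sulfur distances should soften that penalty.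

Barriers are counted from the reactant at its lowest located minimum; unless something else is named they are given in electronic energy, in the gas phase, at ωB97M-V/def2-TZVP//B3LYP-D3(BJ)/def2-SVP. The calculation finds a 31.2 kcal/mol barrier in electronic energy above the reactant at its lowest located minimum at ωB97M-V/def2-TZVP//B3LYP-D3(BJ)/def2-SVP in the gas phase. The blind forecast of 30.0 kcal/mol for the barrier in electronic energy above the reactant at its lowest located minimum at ωB97M-V/def2-TZVP//B3LYP-D3(BJ)/def2-SVP in the gas phase lies 1.2 kcal/mol under the calculated value and counts as a hit. Zero-point energy enters next, with a 29.7 kcal/mol barrier in electronic energy with zero-point energy above the reactant at its lowest located minimum at ωB97M-V/def2-TZVP//B3LYP-D3(BJ)/def2-SVP in the gas phase. The enthalpy of activation is the enthalpy difference between the transition state and the reactant: the electronic energy gap plus the zero-point energy and the thermal terms at a given temperature. Its value here is a 29.4 kcal/mol barrier in enthalpy above the reactant at its lowest located minimum at ωB97M-V/def2-TZVP//B3LYP-D3(BJ)/def2-SVP in the gas phase. The free energy comes next, and the saddle point stands at a 30.2 kcal/mol barrier in free energy (harmonic, 1 atm) above the reactant at its lowest located minimum at ωB97M-V/def2-TZVP//B3LYP-D3(BJ)/def2-SVP in the gas phase. Going from electronic energy to free energy (harmonic, 1 atm) at B3LYP-D3(BJ)/def2-SVP in the gas phase moves the barrier, counted from the reactant at its lowest located minimum, by 1.0 kcal/mol, which counts as about the same. Treating the low modes after Grimme yields a 30.1 kcal/mol barrier in free energy (low modes after Grimme, 1 atm) above the reactant at its lowest located minimum at ωB97M-V/def2-TZVP//B3LYP-D3(BJ)/def2-SVP in the gas phase. The other standard state appears in a 30.2 kcal/mol barrier in free energy (harmonic, 1 M) above the reactant at its lowest located minimum at ωB97M-V/def2-TZVP//B3LYP-D3(BJ)/def2-SVP in the gas phase. With both changes in place, the climb comes out as a 30.1 kcal/mol barrier in free energy (low modes after Grimme, 1 M) above the reactant at its lowest located minimum at ωB97M-V/def2-TZVP//B3LYP-D3(BJ)/def2-SVP in the gas phase.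

The step leads to the product `C=CCSC(=O)SC1CCC1`. The path ends in a reaction energy of -12.6 kcal/mol in electronic energy between the minima at the two ends of the path at ωB97M-V/def2-TZVP//B3LYP-D3(BJ)/def2-SVP in the gas phase. The geometry level has a reaction energy of -11.3 kcal/mol in electronic energy between the minima at the two ends of the path at B3LYP-D3(BJ)/def2-SVP in the gas phase. The molecules on their own show a reaction energy of -14.5 kcal/mol in electronic energy between the separate, relaxed molecules of the two sides at ωB97M-V/def2-TZVP//B3LYP-D3(BJ)/def2-SVP in the gas phase. The blind forecast of -16.0 kcal/mol for the reaction energy in electronic energy between the separate, relaxed molecules of the two sides at ωB97M-V/def2-TZVP//B3LYP-D3(BJ)/def2-SVP in the gas phase lies 1.5 kcal/mol under the calculated value and counts as a hit.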